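Notes on this step, so I can rebuild it later: `CC[N+:1](=[CH2:7])[O-:6].C[C:9](CO)=[CH2:5]>>CC[N:1]1[CH2:7][C@@:9](C)(CO)[CH2:5][O:6]1`.

First look at the structures: the forecaster reasoned that the dipole would be electron-rich and that the alkyl-type groups on the alkene would leave a moderate frontier gap. The forecaster judged that the barrier from the complex would be ordinary for a thermal addition of this kind.

As drawn, from left to right, this step is a 1,3-dipolar cycloaddition of a nitrone to an alkene. Partner A is `[CH2:7]=[N+:1]([O-:6])CC`, which bears N1, O6 and C7, and partner B is `[CH2:5]=[C:9](C)CO`, which bears C5 and C9. Reading the drawing: C7-C9 and O6-C5 form, and these two new bonds close a ring of five atoms with N1 in it. C7-N1 drops to a single bond and C9-C5 drops to a single bond. C9 carries the methyl and the hydroxymethyl group, and C5 is the methylene end.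

The forecaster reasoned that C9 would be a hard site for a new bond, since it should end up quaternary. The forecaster expected C7-C9 to lag and to stay the longer of the two new bonds at the transition state. O6-C5 was thought to form to the open methylene end with help from the polarization of the dipole, and that bond should be the shorter one. The forecaster concluded that both distances would stay well above their final values with the old pi bonds only partly used, so the transition state should sit roughly midway.

Now the calculation. It locates a saddle point with a single imaginary frequency of 420i cm-1. Along the path the bonds change in one stage. For C7-C9 the optimised structure has C7-C9 at 2.12 Å at the transition state; the forecast of 2.32 Å for C7-C9 is 0.20 Å longer than the calculated value. The oxygen side of the ring has O6-C5 at 2.11 Å. The forecast of 2.10 Å for O6-C5 is 0.01 Å shorter than the calculated value and counts as a hit. In the motion across the saddle point, C7-C9 makes up 62% of the stretching of the two forming bonds in the imaginary mode.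

Energies next, with the convention stated once: barriers are counted from the complex of the two partners; unless something else is named they are given in electronic energy, in the gas phase, at ωB97M-V/def2-TZVP//B3LYP-D3(BJ)/def2-SVP. The step as a whole comes with a reaction energy of -23.9 kcal/mol in electronic energy between the minima at the two ends of the path at ωB97M-V/def2-TZVP//B3LYP-D3(BJ)/def2-SVP in the gas phase. Then the cost of bending each partner into shape: the 15.2 kcal/mol of electronic energy to distort partner A, the 14.1 kcal/mol of electronic energy to distort partner B and the electronic interaction energy of -19.4 kcal/mol between them add up to the barrier of 9.9 kcal/mol in electronic energy above the separated molecules at B3LYP-D3(BJ)/def2-SVP in the gas phase. Side by side, the electronic distortion energy of partner B at B3LYP-D3(BJ)/def2-SVP in the gas phase, 14.1 kcal/mol, is smaller than that of partner A, 15.2 kcal/mol. For the main height of this step, the calculation has a barrier of 25.5 kcal/mol in electronic energy above the complex of the two partners at ωB97M-V/def2-TZVP//B3LYP-D3(BJ)/def2-SVP in the gas phase. The blind forecast of 16.5 kcal/mol for the barrier in electronic energy above the complex of the two partners at ωB97M-V/def2-TZVP//B3LYP-D3(BJ)/def2-SVP in the gas phase lies 9.0 kcal/mol under the calculated value.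

Last question: how far along is the saddle point? The bond orders are of Wiberg's kind, in the IAO basis and the charges are IAO charges, at B3LYP-D3(BJ)/def2-SVP. The two new bonds stand at a C7-C9 bond order of 0.41 at the transition state and an O6-C5 bond order of 0.37. The other bonds of the ring atoms carry a C7-N1 bond order of 1.35, a C9-C5 bond order of 1.47 and an N1-O6 bond order of 1.22. Put as progress, C7-C9 has covered 43% of the way to its product bond order, and O6-C5 has covered 38% of the way to its product bond order. The two forming bonds have made 41% of their change in bond order on average. On the look of this structure, the blind forecast that the transition state would be central holds: this is a central transition state.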